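Start with the drawing: `C[SiH:4](C)[C@@H:9]1[CH:3]=[CH:8][CH:7]=[C:2]1CC#N>>C[SiH:4](C)[C@H:3]1[CH:9]=[C:2](CC#N)[CH:7]=[CH:8]1`. The ring has five carbons, in the order C9, C3, C8, C7, C2 and back to C9. In the left-hand structure C9 is the one ring carbon with no double bond; it holds a hydrogen and, through Si4, the dimethylsilyl group. Si4 itself carries two methyl groups and a hydrogen. C9 has two ring neighbours, and they differ: C3 holds a hydrogen and nothing else, while C2 holds the cyanomethyl group, a methylene with a cyano group on its end. The double bonds on this side are C3-C8 and C7-C2.

Now the right-hand structure. Si4 stands on C3, still with its two methyl groups and its hydrogen, and C3 is now the ring carbon with no double bond. C9 keeps its hydrogen and stands between C3 and C2. The double bonds on this side are C9-C2 and C8-C7. So the silyl group has gone one atom along the ring, to the neighbour that holds a hydrogen, and both ring double bonds have shifted with it. Every hydrogen stays on its atom, and the cyanomethyl group stays on C2. Note to self: one saddle point links these two structures, and its height is the question here.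

Energies are electronic, at B3LYP-D3(BJ)/def2-SVP; the barrier is counted from the minimum at the reactant end of the path; each number in a solvent rests on single points at the gas-phase geometries and is set against the gas phase; 0.5 kcal/mol or less counts as about the same. For the passage of Si4 from C9 to C3, the calculation finds a barrier of 12.7 kcal/mol in the gas phase. Both ends of that path are drawn with the same five-membered carbon ring. Acetonitrile raises the barrier by 0.6 kcal/mol in the conductor-like model and raises it by 0.4 kcal/mol in SMD: the second counts as about the same as in the gas phase. At the right-hand end, C9 holds a hydrogen and a double bond to C2. Toluene raises the barrier by 0.3 kcal/mol in the conductor-like model and leaves it unchanged to the tenth of a kcal/mol in SMD: both count as about the same as in the gas phase. At that same end, C3 holds a hydrogen and the silyl group. Between the two solvents in the conductor-like model the barrier differs by 0.3 kcal/mol, which counts as about the same. By charge is meant the IAO charge. The labelled atoms are, as drawn, Si4 and the ring carbons C9, C3, C8, C7 and C2: Si4-C3 forms, Si4-C9 breaks, C9-C2 rises to a double bond, C8-C7 rises to a double bond, C3-C8 drops to a single bond and C7-C2 drops to a single bond. Signs aside, the labelled atoms bear about as much charge at the transition state as at the reactant end of the path. Take 100 steps computed alike whose labelled atoms bear about as much charge, signs aside, at the transition state: acetonitrile in the conductor-like model lowers the barrier in 48 of them, leaves it about the same in 35 and raises it in 17; this step is among the 17 with the higher barrier; in SMD acetonitrile leaves this step's barrier about the same.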